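Two bonds to make in `C=CC[N+:4](=[CH2:6])[O-:8].FC(F)(F)[C:1]#[CH:5]>>C=CC[N:4]1[CH2:6][C:1](C(F)(F)F)=[CH:5][O:8]1`: C6-C1 and O8-C5. Nothing has to break outright as drawn. C6-N4 drops to a single bond, and C1-C5 drops to a double bond.

Now the partners, atom by atom. The left one is a nitrone: N4 carries the formal plus charge, O8 carries the formal minus charge, and C6 is a methylene end doubly bonded to N4. N4 also carries an allyl group. The right one is a terminal alkyne: C1 carries the trifluoromethyl group and C5 carries the hydrogen.

So the chain C6, N4, O8 has two ends, and the alkyne offers two carbons. Join end to end and a ring closes. Which atom goes to which? The drawing answers that: the methylene end C6 goes to C1, the carbon with the trifluoromethyl group, and O8 goes to C5, the carbon with the hydrogen.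

Read round the product ring: N4, C6, C1, C5, O8, and back to N4, so five ring atoms. C1 and C5 are doubly bonded, the trifluoromethyl group stands on C1 and the hydrogen stays on C5. N4 and O8 stay bonded to each other, and N4 keeps the allyl group. The formal charges are gone: N4 and O8 are drawn neutral. The alkene of the allyl group is drawn the same on both sides, so it is a spectator here.

This is one step: C6-C1 and O8-C5 form in the same step, and at the saddle point the reacting atoms form a ring of five atoms. What does it cost to reach that saddle point?

No structure was relaxed in a solvent: each number there rests on single points at the gas-phase geometries and is set against the gas phase; energies are electronic, at B3LYP-D3(BJ)/def2-SVP, the barrier counted from the complex of the two partners; 0.5 kcal/mol or less counts as about the same.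

For this ring closure the calculation finds a barrier of 9.3 kcal/mol in the gas phase.

Acetonitrile raises the barrier by 0.7 kcal/mol in the conductor-like model and raises it by 0.1 kcal/mol in SMD: the second counts as about the same as in the gas phase.

Toluene raises the barrier by 0.4 kcal/mol in the conductor-like model and raises it by 0.1 kcal/mol in SMD: both count as about the same as in the gas phase.

In the conductor-like model the barrier comes out about the same in acetonitrile and in toluene: 0.3 kcal/mol apart.

By charge is meant the IAO charge.

As drawn, the labelled atoms are C6, N4 and O8 of the nitrone and C1 and C5 of the alkyne, and at them C6-C1 and O8-C5 form, C6-N4 drops to a single bond and C1-C5 drops to a double bond.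

Signs aside, the labelled atoms bear 0.21 e less charge at the transition state than at the reactant end of the path.

In every 100 steps computed alike whose labelled atoms bear over 0.10 e less charge, signs aside, at the transition state, acetonitrile in the conductor-like model lowers the barrier in 31, raises it in 33 and leaves it about the same in 36: this step belongs to the 33 with the higher barrier; in SMD acetonitrile leaves this step's barrier about the same.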